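A: One reactant, `C[C:8](C)=[C:5]([CH:7]=[C:9]=O)[CH3:6]`, and two ways to close a ring onto C9: what separates the two transition states, and how high does each stand?

B: Read the skeleton to me before any number.

A: C8 and C5 share a double bond. C8 carries two methyl groups. C5 carries the methyl carbon C6 and the carbon C7. C7 is doubly bonded to C9, and C9 is doubly bonded to oxygen.

B: Channel 1, then.

A: The whole step is `C[C:8](C)=[C:5]([CH:7]=[C:9]=O)[CH3:6]>>C[C:8](C)([c:5]1[c:9](=O)[cH:7]1)[CH3:6]`. C9-C5 forms, and with C7 between these two atoms a three-membered ring closes. The methyl carbon changes its place: C6-C5 breaks and C8-C6 forms. In the product `C[C:8](C)([CH3:6])[c:5]1[cH:7][c:9]1=O` C8 bears three methyl groups and hangs on the ring carbon C5.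

B: And the double bonds?

A: As drawn, C8-C5 drops to a single bond, C9-C7 drops to a single bond, and C5-C7 rises to a double bond inside the ring.

B: Channel 2 keeps the methyl group where it is?

A: Yes. The step is `C[C:5]([CH:7]=[C:9]=O)=[C:8](C)C>>C[C:5]12[C:9](=O)[CH:7]1[C:8]2(C)C`. C5-C9 forms here as well, and the second new bond is C8-C7. No drawn bond breaks. C5-C8 drops to a single bond, and so does C7-C9. The product `C[C:8]1(C)[CH:7]2[C:9](=O)[C:5]21C` has two three-membered rings that share the bond between C5 and C7. At the saddle point the reacting atoms form a ring of four atoms.

B: So both channels share one ring closure and differ in what goes with it. How far has each changing bond come at its saddle point? Say what the measure is.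

A: On the measure: the bond orders are of Wiberg's kind, in the IAO basis, at B3LYP-D3(BJ)/def2-SVP on the data set's geometries. For the ring closure of channel 1, C9-C5 has made 68% of its change in bond order at the transition state of channel 1. For the methyl carbon, C6-C5 has made 43% of its change in bond order, and C8-C6 has made 36% of its change in bond order.

B: How does the ring closure stand against the two methyl bonds?

A: The calculation finds that at the transition state of channel 1, C8-C6 is less advanced than C9-C5, and that at the transition state of channel 1, C6-C5 is less advanced than C9-C5. As a mean, the three forming and breaking bonds have made 49% of their change in bond order on average at the transition state of channel 1.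

B: The same questions for channel 2.

A: There C5-C9 has made 65% of its change in bond order at the transition state of channel 2, and C8-C7 has made 38% of its change in bond order. Set against each other: at the transition state of channel 2, C5-C9 is further along than C8-C7. For the pair, the two forming bonds have made 52% of their change in bond order on average at the transition state of channel 2.

B: Where does that place the two saddle points between reactant and product?

A: By these shares, the transition state is central in both channels.

B: And how evenly do the bonds change in each?

A: On that measure, the synchronicity at the transition state of channel 1, 0.81, is larger than that at the transition state of channel 2, 0.73.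

B: Now energies. State the convention before any of them.

A: For all that comes now, the level is B3LYP-D3/TZVP in the gas phase and the energies are given in electronic energy, unless something else is named; a barrier is counted from the reactant as the data set optimised it on its own. The energies are the RGD1 data set's own, at B3LYP-D3/TZVP; the set assigned each saddle point to its reaction with a trained classifier and reports no path followed from any of them at a DFT level; bond orders and charges are ours, at B3LYP-D3(BJ)/def2-SVP on the data set's geometries.

B: What do the two products have as reaction energies?

A: In the computed numbers, the reaction energy in electronic energy at B3LYP-D3/TZVP in the gas phase (between the molecules of the two sides, each as the data set optimised it on its own) on channel 1, 22.5 kcal/mol, is lower than that on channel 2, 23.6 kcal/mol.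

B: Then the barriers, both of them.

A: Computed for the two saddle points, from channel 1 to channel 2 the barrier in electronic energy at B3LYP-D3/TZVP in the gas phase (above the reactant as the data set optimised it on its own) goes down by 24.9 kcal/mol, from 83.5 kcal/mol to 58.6 kcal/mol.

B: And the verdict?

A: On the barriers, channel 2 has the lower barrier of the two channels told here.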